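This path starts at its reactant end, where no bond has started to change. The reaction as drawn is `CC(=O)[C:4](C)=[N+:8]=[N-:3].C[C:2]#[C:5]Br>>CC(=O)[C@@:4]1(C)[N:8]=[N:3][C:5](Br)=[C:2]1C`. The step drawn here, read from left to right, is a 1,3-dipolar cycloaddition of a diazo compound to an alkyne.

What is the first molecule? `CC(=O)[C:4](C)=[N+:8]=[N-:3]` is the diazo compound. Its C4 is the diazo carbon. C4 is doubly bonded to N8, which carries the formal positive charge, and N8 is doubly bonded to the terminal N3, which carries the formal negative charge.

What sits on C4? Besides the chain of two nitrogens, C4 bears two groups: a methyl group and an acetyl group. The acetyl group is attached through its carbonyl carbon, which places a carbonyl group directly beside the reacting carbon. C4 carries no hydrogen.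

What is the second molecule? `C[C:2]#[C:5]Br` is the alkyne, with C2 and C5 joined by the triple bond. Its two ends differ: C2 bears a methyl group and C5 bears a bromine atom. Neither alkyne carbon carries a hydrogen.

Which bonds form? Two: C4-C2 and N3-C5. The carbon end of the diazo unit binds the alkyne carbon that bears the methyl group, and the terminal nitrogen binds the alkyne carbon that bears the bromine atom.

What becomes of the bonds already present? None of them breaks. C4-N8 drops to a single bond. C2-C5, a triple bond in the alkyne, is a double bond in the product. N8 and N3 are drawn with a double bond between them on both sides of the arrow, and their formal charges are gone from the product.

What stands at the far end of the path? The product is `CC(=O)[C@@:4]1(C)[N:8]=[N:3][C:5](Br)=[C:2]1C`, with a five-membered ring made of C4, N8, N3, C5 and C2. C4 now has four single bonds, to its methyl group, its acetyl group, N8 and C2, and it is drawn as a stereocentre with one configuration. C5 still bears the bromine atom and C2 still bears the methyl group, and these two carbons share the ring's carbon-carbon double bond.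

What lies between the two ends? At the saddle point the reacting atoms form a ring of five atoms, and the carbonyl of the acetyl group lies s-trans to the C4-N8 bond.

Counted from the complex of the two partners, the energies are electronic, at B3LYP-D3(BJ)/def2-SVP in the gas phase; how far a bond has come is measured by the share made of its change in Wiberg bond order from end to end of the path. This step's barrier is 22.1 kcal/mol and its reaction energy -42.3 kcal/mol. The saddle point in numbers: C4-C2 2.35 Å (bond order 0.25) and N3-C5 2.21 Å (bond order 0.28). On the mean the two forming bonds have come 26% of their way at the saddle point; the 233 steps of its class computed alike show a median of 27%, eight of ten between 23% and 30%: this step lies inside that span. These steps split at their median reaction energy, -44.0 kcal/mol: the more downhill half has its saddle points at a median of 25%, the other half at 28%: in this class the bonds have come less far at the saddle points of the more downhill steps; this step is of the less downhill half. Its class beside two others computed alike, in the order of their median reaction energies; each gives that median and the median of how far the bonds have come at the saddle points: this step's own class, 233 steps: -44.0 kcal/mol, 27%; 97 steps of the kind a transfer of two hydrogens from an amine borane to a carbonyl group: -15.3 kcal/mol, 38%; 67 steps of the kind a [1,7]-sigmatropic hydrogen shift: -3.7 kcal/mol, 49%. On a next step of this step's class allow for 4 points to either side of the class's median: eight of ten or more of its steps lie within that; less far the more downhill that next step is.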